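`C/[N:9]=[N+:7](\C)[N-:6]C(=O)C(F)(F)F.C1CC1[CH:3]=[CH2:2]>>C[N:9]1[N:7](C)[N:6](C(=O)C(F)(F)F)[CH2:2][C@@H:3]1C1CC1`

`C/[N:9]=[N+:7](\C)[N-:6]C(=O)C(F)(F)F.COC(=O)O[CH:3]=[CH2:2]>>COC(=O)O[C@H:3]1[N:9](C)[N:7](C)[N:6](C(=O)C(F)(F)F)[CH2:2]1`

The two reactions shown share their class: either one, taken from left to right as drawn, is a 1,3-dipolar cycloaddition of an azimine to an alkene.

One group is swapped between the two drawings: the cyclopropyl member has a cyclopropyl ring on C3, and the methoxycarbonyloxy member has a methoxycarbonyloxy group there, attached through oxygen. Each left-hand side holds two separate molecules. One is the same azimine in both members, a chain of three nitrogens, N9, N7 and N6, with a methyl group on N9 and on N7, a trifluoroacetyl group on N6, a double bond from N9 to N7, a formal plus charge on N7 and a formal minus charge on N6. The other is the alkene, with C2 as its bare methylene end and C3 as the carbon that bears the swapped group. Each right-hand side holds one molecule, a neutral ring of five atoms running N9, N7, N6, C2, C3. The right-hand side has two bonds that the left-hand side lacks: N9-C3 forms and N6-C2 forms. N9-N7 drops to a single bond, and C3-C2 drops to a single bond. The formal charges are gone. The swapped group sits directly on C3 on both sides, an atom whose bonds change; on the right-hand side, that carbon is the ring atom bonded to N9 and C2.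

A reaction energy is, for both members, the difference between the separate, relaxed molecules of the two sides, left-hand side subtracted from right-hand side; gas phase and electronic energy are common to the four reaction energies; reactants and products keep the structures optimised at B3LYP-D3(BJ)/def2-SVP, at whichever level their energy is computed; two reaction energies within 1.0 kcal/mol of each other are too close to call; otherwise the more negative one is named as the lower.

The cyclopropyl member's reaction energy at B3LYP/def2-SVP amounts to -33.3 kcal/mol, the methoxycarbonyloxy member's to -43.8 kcal/mol, so that the methoxycarbonyloxy member lies 10.5 kcal/mol lower.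

The reaction energies at B3LYP-D3(BJ)/def2-SVP are -42.8 kcal/mol (the cyclopropyl member) and -52.9 kcal/mol (the methoxycarbonyloxy member); the methoxycarbonyloxy member's reaction energy is the lower of the two, by 10.1 kcal/mol.

On paper, the methoxycarbonyloxy member's reaction forwards and the cyclopropyl member's backwards add up to an exchange, whose energy is the methoxycarbonyloxy member's reaction energy less the cyclopropyl member's.

Putting B3LYP-D3(BJ)/def2-SVP in place of B3LYP/def2-SVP shifts the cyclopropyl member's reaction energy by -9.5 kcal/mol and the methoxycarbonyloxy member's by -9.1 kcal/mol; the difference was -10.5 kcal/mol and becomes -10.1 kcal/mol: a change of 0.4 kcal/mol.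

The count for this class covers 289 pairs built from 214 reactions: a pair's difference changes by a median of 0.5 kcal/mol, against 9.4 kcal/mol for a reaction energy alone, both as sizes; in eight pairs out of ten the change is 1.1 kcal/mol or less; for the 217 pairs that can be ranked at B3LYP/def2-SVP, the ranking at B3LYP-D3(BJ)/def2-SVP is the same in 202, reversed in none and too close to call in 15; this pair is part of that count.

On a further pair from this class, take the difference at B3LYP-D3(BJ)/def2-SVP to be its value at B3LYP/def2-SVP: within 1.1 kcal/mol of that value eight times out of ten; the ranking is kept in 202 of 217 ranked pairs; single reaction energies are shifted at least twice as much, 9.4 kcal/mol against 0.5 kcal/mol in the median; what is measured is the change of level, not the error of either level.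

For this pair the rule is off by 0.4 kcal/mol, a miss within the 1.1 kcal/mol that covers eight pairs in ten; the ranking is the same both times: the methoxycarbonyloxy member lies lower at B3LYP/def2-SVP and at B3LYP-D3(BJ)/def2-SVP.

How often such an estimate holds was counted on some computed cases of the class; for further cases it may hold less often.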